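The forecaster could see two drawn molecules, the product, and the list of bonds that change. It could see no geometry of the saddle point, no energy, no charge. Everything else had to be reasoned out from the drawings.

What do the drawings show? As for the names, partner A is `C/[CH:1]=[CH:2]/[CH:9]=[CH:3]/Cl`, which bears C1, C2, C3 and C9, and partner B is `C[N:4]=[O:8]`, which bears N4 and O8. In partner A a methyl group stands on C1 and a chlorine on C3, the two ends of a chain of four carbons. In partner B a methyl group stands on N4, which is doubly bonded to O8. The product `C[C@H:1]1[CH:2]=[CH:9][C@@H:3](Cl)[N:4](C)[O:8]1` is a ring of six atoms. C3-N4 forms and C1-O8 forms. C9-C2 rises to a double bond, while C3-C9, C2-C1 and N4-O8 each end as single bonds in the drawn product. The whole change reads `C/[CH:1]=[CH:2]/[CH:9]=[CH:3]/Cl.C[N:4]=[O:8]>>C[C@H:1]1[CH:2]=[CH:9][C@@H:3](Cl)[N:4](C)[O:8]1`.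

How long would the two new bonds be at the top of the climb? The forecaster reasoned that the nitrogen end of partner B carries the greater share of its accepting orbital. It therefore expected the bond to nitrogen to be the shorter of the two at the transition state. The forecaster thought that the methyl group on C1 would help that end a little yet keep the bond to oxygen long. The forecaster argued that chlorine could tolerate some positive charge on C3, so that the bond to nitrogen would not need to be very short either.

How high would the barrier be? The forecaster reasoned that the nitrogen-oxygen double bond is weak and polarised, and that the reaction should release a good deal of energy. It expected chlorine to take a little away from the reactivity of partner A. The barrier should then come out low for a ring closure of this kind.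

Where on the path would the saddle point lie? The forecaster pictured two long forming bonds and a carbon chain not much bent out of its resting shape. It concluded that the transition state would be early.

Now the computed saddle point. The reacting atoms form a ring of six atoms, in the exo shape, and the structure has a single imaginary frequency of 351i cm-1. Along the nitrogen side the optimised geometry has a C3-N4 distance of 1.98 Å at the transition state. On that length, the forecast of 2.10 Å for C3-N4 came out 0.12 Å too long, which counts as a hit. At the oxygen side stands a C1-O8 distance of 2.14 Å. The forecast of 2.30 Å for C1-O8 came out 0.16 Å too long. For scale, the finished ring has a C3-N4 distance of 1.41 Å at the product end of the path and a C1-O8 distance of 1.42 Å.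

What does the climb cost? A convention is needed for the energies: the level is ωB97M-V/def2-TZVP//B3LYP-D3(BJ)/def2-SVP in the gas phase and the energies are given in electronic energy, unless something else is named; a barrier is counted from the separated molecules. The geometry's own level allows the barrier to be split into parts: the 23.2 kcal/mol of electronic energy to distort partner A, the 3.8 kcal/mol of electronic energy to distort partner B and the electronic interaction energy of -16.2 kcal/mol between them add up to the barrier of 10.8 kcal/mol in electronic energy above the separated molecules at B3LYP-D3(BJ)/def2-SVP in the gas phase. Between the two costs of distortion, the electronic distortion energy of partner A at B3LYP-D3(BJ)/def2-SVP in the gas phase, 23.2 kcal/mol, is larger than that of partner B, 3.8 kcal/mol. The medium was varied as well: going from the gas phase to the SMD (solvation model based on density) continuum model of acetonitrile at B3LYP-D3(BJ)/def2-SVP, in electronic energy, moves the barrier, counted from the separated molecules, by 0.6 kcal/mol, which counts as about the same. The functional is another matter, and two further single-point levels yield a barrier of 10.3 kcal/mol in electronic energy above the separated molecules at PBE0-D3(BJ)/def2-SVP//B3LYP-D3(BJ)/def2-SVP in the gas phase and a barrier of 18.2 kcal/mol in electronic energy above the separated molecules at M06-2X/6-311+G(d,p)//B3LYP-D3(BJ)/def2-SVP in the gas phase. A fourth level has a barrier of 20.7 kcal/mol in electronic energy above the separated molecules at ωB97X-D/def2-TZVP//B3LYP-D3(BJ)/def2-SVP in the gas phase. The reference level of this text puts the saddle point at a barrier of 20.2 kcal/mol in electronic energy above the separated molecules at ωB97M-V/def2-TZVP//B3LYP-D3(BJ)/def2-SVP in the gas phase. Set against that number, the blind forecast of 14.0 kcal/mol for the barrier in electronic energy above the separated molecules at ωB97M-V/def2-TZVP//B3LYP-D3(BJ)/def2-SVP in the gas phase came out 6.2 kcal/mol too low. Beyond the saddle point the ring closes with a reaction energy of -40.0 kcal/mol in electronic energy between the separate, relaxed molecules of the two sides at ωB97M-V/def2-TZVP//B3LYP-D3(BJ)/def2-SVP in the gas phase.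

How far have the bonds come at the saddle point? A definition is due here: by bond order is meant the Wiberg bond order in the IAO basis, by charge the IAO charge, at B3LYP-D3(BJ)/def2-SVP. For the bond to nitrogen, C3-N4 has covered 40% of the way to its product bond order at the transition state. For the bond to oxygen, C1-O8 has covered 34% of the way to its product bond order. Over both, on average the two forming bonds stand at 37% of their change in bond order. The old double bonds are caught in between, with C3-C9 with a bond order of 1.37 and C2-C1 with a bond order of 1.43. The bond in the middle of the chain appears as C9-C2 with a bond order of 1.43, and partner B shows N4-O8 with a bond order of 1.48. Concerning the place of the saddle point on the path, the blind forecast that the transition state would be early holds: the saddle point is early.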